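`C[B:7](C)[C@H:6]1[CH:5]=[CH:3][CH:8]=[C:4]1c1ccncc1>>C[B:7](C)[C@@H:5]1[CH:6]=[C:4](c2ccncc2)[CH:8]=[CH:3]1`

`C[B:7](C)[C@H:6]1[CH:5]=[CH:3][CH:8]=[C:4]1C1CC1>>C[B:7](C)[C@@H:5]1[CH:6]=[C:4](C2CC2)[CH:8]=[CH:3]1`

Each of the two reactions drawn here, read from left to right, is a [1,5]-sigmatropic shift of a boryl group around a cyclopentadiene ring.

Both reactions share the same core: a five-carbon ring with one saturated carbon, which holds a boron atom bearing two methyl groups. In each reactant that saturated carbon is C6, bonded to B7 and one hydrogen. The ring runs from C6 through C5, C3 and C8 to C4 and closes back on C6, with double bonds at C5-C3 and C8-C4. The boron shifts by one ring position: B7-C5 forms and B7-C6 breaks. The hydrogens on C5 and C6 stay in place. C5-C3 drops to a single bond, and so does C8-C4. C6-C4 rises to a double bond, and so does C3-C8. The one group that changes sits on C4. The 4-pyridyl member carries a six-membered ring with one nitrogen, joined through the carbon opposite that nitrogen. The cyclopropyl member carries a three-membered carbon ring. C4 makes and breaks no bond to boron; it is next to C6, the atom that gives up B7, and C6 stands between it and C5. Each product is an isomer of its reactant, with C5 as the saturated carbon and the group still on C4.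

Two barriers that lie 1.0 kcal/mol or less apart count as too close to call; the geometries come from B3LYP-D3(BJ)/def2-SVP for both kinds of energy, the harmonic frequencies from the same level; the level B3LYP-D3(BJ)/def2-SVP and the gas phase apply to every barrier here; the two barriers have the same kind of zero: the reactant at its lowest located minimum; 298.15 K and 1 atm, ideal gas, are the conditions of the free energies.

In electronic energy one finds a barrier of 5.3 kcal/mol for the 4-pyridyl member and of 3.6 kcal/mol for the cyclopropyl member; the gap is 1.7 kcal/mol, and the lower barrier is the cyclopropyl member's.

The 4-pyridyl member's barrier stands at 5.9 kcal/mol and the cyclopropyl member's at 4.2 kcal/mol in free energy: the cyclopropyl member has the lower barrier, by 1.7 kcal/mol.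

Between electronic energy and free energy the two barriers move by +0.6 kcal/mol (the 4-pyridyl member) and +0.6 kcal/mol (the cyclopropyl member): taken as the cyclopropyl member's barrier less the 4-pyridyl member's, the gap is -1.7 kcal/mol before the change and after, the same to the tenth.

Taking the counted pairs of the class together, 71 pairs of 53 reactions, the median size of a barrier's move is 0.6 kcal/mol, that of a gap's move 0.3 kcal/mol; 0.7 kcal/mol or less is the move of eight gaps in ten; the order that is called in electronic energy, in 45 pairs, stands in free energy in 36, is turned round in none and is too close to call in 9; this pair is among those counted.

As for a further pair of this class, the gap in free energy is estimated as the gap in electronic energy, plus or minus 0.7 kcal/mol in eight cases of ten; a barrier by itself moves by 0.6 kcal/mol in the median, at least twice as far as a gap (0.3 kcal/mol); these numbers are on the change of the kind of energy alone, not on how true the harmonic treatment is.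

With 0.0 kcal/mol, the move of this pair's gap lies within the allowance of 0.7 kcal/mol; and the order stands: the lower barrier is the cyclopropyl member's in electronic energy and in free energy.

How often such an estimate holds was counted on some computed cases of the class; for further cases it may hold less often.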